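Question: how high is the barrier of the step `o1[cH:2][cH:4][cH:9][cH:7]1.O=C/[CH:3]=[CH:1]/Cl>>O=C[C@@H:3]1[C@@H:2]2O[C@@H:7]([CH:9]=[CH:4]2)[C@H:1]1Cl`, and which numbers can carry that name?

Read the structures as drawn. In `o1[cH:2][cH:4][cH:9][cH:7]1` the ring oxygen is bonded to C2 and to C7, and C4 and C9 lie between these two carbons. In `O=C/[CH:3]=[CH:1]/Cl` the aldehyde group sits on C3 and the chlorine on C1. C2-C3 forms and C7-C1 forms, and the reacting atoms make a ring of six atoms at the transition state, which is exo and has the aldehyde carbonyl group s-cis to the C3-C1 double bond. In `O=C[C@@H:3]1[C@@H:2]2O[C@@H:7]([CH:9]=[CH:4]2)[C@H:1]1Cl` the oxygen bridges C2 and C7. C4-C9 rises to a double bond, while C3-C1, C2-C4 and C7-C9 drop to single bonds.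

The forecaster reasoned that the aldehyde group and the chlorine both pull electron density out of the alkene. It expected this to make the alkene reactive enough to offset the reluctance of the five-membered ring to give up its cyclic stabilisation. For the reaction energy the forecaster argued that this same loss would be weighed against two strong new single bonds, so that the step should release only some energy.

An energy needs a convention: barriers are counted from the separated molecules; unless something else is named they are given in electronic energy, in the gas phase, at ωB97M-V/def2-TZVP//B3LYP-D3(BJ)/def2-SVP. The saddle point then stands for a 20.3 kcal/mol barrier in electronic energy above the separated molecules at ωB97M-V/def2-TZVP//B3LYP-D3(BJ)/def2-SVP in the gas phase. On the height, the blind forecast of 18.0 kcal/mol for the barrier in electronic energy above the separated molecules at ωB97M-V/def2-TZVP//B3LYP-D3(BJ)/def2-SVP in the gas phase lies 2.3 kcal/mol under the calculated value. The product side lies at a -12.2 kcal/mol reaction energy in electronic energy between the separate, relaxed molecules of the two sides at ωB97M-V/def2-TZVP//B3LYP-D3(BJ)/def2-SVP in the gas phase. The blind forecast of -11.0 kcal/mol for the reaction energy in electronic energy between the separate, relaxed molecules of the two sides at ωB97M-V/def2-TZVP//B3LYP-D3(BJ)/def2-SVP in the gas phase lies 1.2 kcal/mol over the calculated value and counts as a hit.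

Now the kind of energy. With the vibrations' lowest level included, going from electronic energy to electronic energy with zero-point energy at B3LYP-D3(BJ)/def2-SVP in the gas phase raises the barrier, counted from the separated molecules, by 1.4 kcal/mol. The enthalpy of activation is the difference in heat content between the saddle point and the starting point, that is, the electronic energy with zero-point and thermal terms added. For this system, going from electronic energy to enthalpy at B3LYP-D3(BJ)/def2-SVP in the gas phase moves the barrier, counted from the separated molecules, by 0.7 kcal/mol, which counts as about the same. The next kind is the free energy: going from electronic energy to free energy (harmonic, 1 atm) at B3LYP-D3(BJ)/def2-SVP in the gas phase raises the barrier, counted from the separated molecules, by 14.1 kcal/mol. With the low modes treated after Grimme the same saddle point means a 34.6 kcal/mol barrier in free energy (low modes after Grimme, 1 atm) above the separated molecules at ωB97M-V/def2-TZVP//B3LYP-D3(BJ)/def2-SVP in the gas phase. Changing the standard state gives a 32.7 kcal/mol barrier in free energy (low modes after Grimme, 1 M) above the separated molecules at ωB97M-V/def2-TZVP//B3LYP-D3(BJ)/def2-SVP in the gas phase.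

Then the starting point of the count. The two partners can form a complex, and counting from it yields a 24.2 kcal/mol barrier in electronic energy above the complex of the two partners at ωB97M-V/def2-TZVP//B3LYP-D3(BJ)/def2-SVP in the gas phase. In free energy that zero gives a 26.6 kcal/mol barrier in free energy (low modes after Grimme, 1 atm) above the complex of the two partners at ωB97M-V/def2-TZVP//B3LYP-D3(BJ)/def2-SVP in the gas phase. At the level of the geometry, counted from the complex of the two partners the barrier in electronic energy at B3LYP-D3(BJ)/def2-SVP in the gas phase is 6.0 kcal/mol higher than counted from the separated molecules. Keep basis-set superposition in mind: with a double-zeta basis, partners that sit close use each other's basis functions, so the complex and the saddle point both come out a few kcal/mol too low relative to the separated molecules.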